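`CO[C:7](=[O:5])[CH-:8][N+:6]#[C:9]c1ccc(F)cc1>>CO[c:7]1[o:5][c:9](-c2ccc(F)cc2)[n:6][cH:8]1`

`COc1ccc([C:9]#[N+:6][CH-:8][C:7](OC)=[O:5])cc1>>COc1ccc(-[c:9]2[o:5][c:7](OC)[cH:8][n:6]2)cc1`

The two reactions shown share their class: either one, taken from left to right as drawn, is a ring closure of a C-acyl nitrile ylide to an oxazole.

The 4-fluorophenyl member and the 4-methoxyphenyl member share one reacting chain of atoms: O5, C7, C8, N6 and C9. On the left-hand side of each, C7 is the carbonyl carbon of a methyl ester, with a double bond to O5 and a single bond to C8. C8 carries one hydrogen and the formal negative charge, N6 carries the formal positive charge, and C9 is joined to N6 by a triple bond. The right-hand side of each is a neutral oxazole, a five-membered ring of one oxygen, one nitrogen and three carbons. The ring closes through one new bond, C9-O5, and no bond is gone. C7-O5 drops to a single bond, and C8-C7 rises to a double bond. C9-N6, triple on the left-hand side, is a double bond on the right-hand side. The formal charges on C8 and N6 are gone. The one group changed from one member to the other is the aryl group on C9: 4-fluorophenyl in the 4-fluorophenyl member, 4-methoxyphenyl in the 4-methoxyphenyl member. On both sides of each reaction this group is bonded directly to C9, an atom whose bonds change. The fluorine atom or the methoxy group that tells the two apart stands further off, on the ring position opposite the carbon attached to C9.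

A reaction energy is, for both members, the difference between the reactant and the product, each at its lowest located minimum, left-hand side subtracted from right-hand side; neither the level nor the medium changes: each number is a reaction energy at B3LYP-D3(BJ)/def2-SVP in the gas phase; reaction energies are ranked with their signs, the more negative being the lower, and not ranked at 1.0 kcal/mol or less apart; reactants and products keep the structures optimised at B3LYP-D3(BJ)/def2-SVP, where their harmonic frequencies are computed as well; zero-point correction means adding, for each molecule, the energy that its harmonic vibrations keep at absolute zero.

Taken in electronic energy, the reaction energy is -24.0 kcal/mol in the 4-fluorophenyl member's case and -21.5 kcal/mol in the 4-methoxyphenyl member's: a difference of 2.5 kcal/mol, and the 4-fluorophenyl member lies lower.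

For the reaction energy in the zero-point-corrected energy the calculation returns -21.9 kcal/mol for the 4-fluorophenyl member and -19.7 kcal/mol for the 4-methoxyphenyl member, so that the 4-fluorophenyl member lies 2.2 kcal/mol lower.

Run the 4-methoxyphenyl member's reaction forwards and the 4-fluorophenyl member's backwards, on paper: the energy of that exchange is the 4-methoxyphenyl member's reaction energy less the 4-fluorophenyl member's.

The shifts from electronic energy to the zero-point-corrected energy are +2.1 kcal/mol (the 4-fluorophenyl member) and +1.8 kcal/mol (the 4-methoxyphenyl member): the difference goes from +2.5 kcal/mol to +2.2 kcal/mol, a change of 0.3 kcal/mol.

For 40 counted pairs from 41 reactions of the class, a reaction energy shifts by 2.4 kcal/mol in the median, a difference by 0.1 kcal/mol (sizes only); eight in ten differences change by 0.2 kcal/mol at most; of 29 pairs with a lower member in electronic energy, that member is still the lower in the zero-point-corrected energy in 29, the other one in none, and the call is too close in none; this pair was itself counted for the class.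

If a pair is a new one of this class, the difference in electronic energy serves as the estimate in the zero-point-corrected energy, to within 0.2 kcal/mol eight times out of ten; in 29 of the 29 ranked pairs the lower member stays the same; one reaction energy alone shifts by 2.4 kcal/mol in the median, at least double the 0.1 kcal/mol of a difference; whether the harmonic treatment is right in itself, these counts do not say.

Carried over unchanged, this pair's difference would be off by 0.3 kcal/mol, outside the 0.2 kcal/mol allowed; the ranking is the same both times: the 4-fluorophenyl member lies lower in electronic energy and in the zero-point-corrected energy.

How often such an estimate holds was counted on some computed cases of the class; for further cases it may hold less often.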